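On the left of `c1ccc2c(c1NC(NCC)=O)C[N:5](C[C@H]2c1ccccc1)C.[CH3:6][Cl:8]>>C(NCC)(=O)Nc1cccc2c1C[N+:5](C[C@H]2c1ccccc1)(C)[CH3:6].[Cl-:8]`, N5 is a tertiary ring nitrogen carrying a methyl group and two methylene groups, and C6 is a methyl carbon carrying Cl8. One methylene joins N5 to the fused benzene ring, the other to the carbon bearing the phenyl group. On the right, N5 carries four carbons and a formal positive charge, and Cl8 stands alone as chloride. The N5-C6 bond forms and the C6-Cl8 bond breaks.

The change drawn is a substitution of halide by a tertiary amine.

How high is the barrier of this step? Which number deserves that name, when one saddle point can be quoted in several ways? How far does the kind of energy shift it, and how far the choice of zero?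

For a plain answer, the zero is the separated molecules, with gas-phase electronic energy, save where noted. A neural network potential named OrbMol v2 gave coordinates and energies. The saddle point stands at a barrier of 23.6 kcal/mol in electronic energy above the separated molecules. The path was followed from a single initial conformer.

Next comes the kind of energy. Treating low modes after Grimme means giving each vibration an entropy between that of a harmonic oscillator and that of a free rotor, the softer the vibration the closer to the rotor, while zero-point energy and enthalpy stay harmonic. On that footing the saddle point stands at a barrier of 36.3 kcal/mol in free energy (low modes after Grimme, 1 atm and 298 K) above the isolated molecules. Free energy instead of electronic energy lifts the barrier measured from the separate molecules by 12.7 kcal/mol.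

Where does the count begin: with the substrate and the chloromethane apart, or with the two sitting together as a pair? Counted the second way, the saddle point stands at a barrier of 27.5 kcal/mol in electronic energy above the partners' complex. Counting from the partners' complex instead of the isolated molecules puts 3.9 kcal/mol on the electronic barrier. The free-energy figure on that count is a barrier of 29.8 kcal/mol in free energy above the complex of the two partners. The potential aims to copy ωB97M-V/def2-TZVPD.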